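Question: for the cycloaddition `Cl[C:9]1=[CH:3][CH:8]=[CH:5]C1.O=C[CH:6]=[CH2:4]>>O=C[C@@H:6]1[C@@H:5]2C[C@@:9](Cl)([CH:3]=[CH:8]2)[CH2:4]1`, which bonds change, and what does the barrier come to at each level of theory applied to it?

Two bonds have to be made. C9-C4 forms between the chlorine-bearing carbon of `Cl[C:9]1=[CH:3][CH:8]=[CH:5]C1` and the methylene end of `[CH2:4]=[CH:6]C=O`. C5-C6 forms between the other end of the diene and the carbon that carries the aldehyde group. No bond is broken outright. C9-C3 drops to a single bond, C8-C5 drops to a single bond, and C4-C6 drops to a single bond. C3-C8 rises to a double bond. The product `O=C[C@H:6]1[CH2:4][C@:9]2(Cl)[CH:3]=[CH:8][C@H:5]1C2` is a bicyclic skeleton in which C9 holds the chlorine at a bridgehead and C6 holds the aldehyde group. At the saddle point the reacting atoms C9, C3, C8, C5, C6 and C4 form a ring of six atoms; the aldehyde carbonyl group is s-cis to the reacting C4-C6 double bond, and the approach is exo.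

The drawn structures give the bonds and nothing about the height of the climb. How high is the barrier, and by how much does the number differ when other levels are applied as single points to the same set of optimised geometries? A convention is needed before any energy is named: barriers are counted from the separated molecules; unless something else is named they are given in electronic energy, in the gas phase, at B3LYP-D3(BJ)/def2-SVP.

At the level of the geometries themselves, the saddle point stands for a barrier in electronic energy above the separated molecules at B3LYP-D3(BJ)/def2-SVP in the gas phase that comes to 7.1 kcal/mol. The energy of the whole step is a -27.6 kcal/mol reaction energy in electronic energy between the separate, relaxed molecules of the two sides at B3LYP-D3(BJ)/def2-SVP in the gas phase.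

What happens when this functional is kept and only the basis set is exchanged? The single points yield a barrier in electronic energy above the separated molecules at B3LYP-D3(BJ)/6-31G(d)//B3LYP-D3(BJ)/def2-SVP in the gas phase that comes to 6.8 kcal/mol. Against the starting value, in electronic energy in the gas phase, the change from B3LYP-D3(BJ)/def2-SVP to B3LYP-D3(BJ)/6-31G(d)//B3LYP-D3(BJ)/def2-SVP moves the barrier, counted from the separated molecules, by 0.2 kcal/mol, which counts as about the same.

Next come the two levels that carry the second functional name. With the basis set of the geometries, the result is a barrier in electronic energy above the separated molecules at PBE0-D3(BJ)/def2-SVP//B3LYP-D3(BJ)/def2-SVP in the gas phase that comes to 4.6 kcal/mol, and in electronic energy in the gas phase, the change from B3LYP-D3(BJ)/def2-SVP to PBE0-D3(BJ)/def2-SVP//B3LYP-D3(BJ)/def2-SVP lowers the barrier, counted from the separated molecules, by 2.5 kcal/mol. The reaction energy there is a -37.6 kcal/mol reaction energy in electronic energy between the separate, relaxed molecules of the two sides at PBE0-D3(BJ)/def2-SVP//B3LYP-D3(BJ)/def2-SVP in the gas phase. With the triple-zeta basis set the calculation finds a barrier in electronic energy above the separated molecules at PBE0-D3(BJ)/def2-TZVP//B3LYP-D3(BJ)/def2-SVP in the gas phase that comes to 8.2 kcal/mol. As for the difference, in electronic energy in the gas phase, the change from B3LYP-D3(BJ)/def2-SVP to PBE0-D3(BJ)/def2-TZVP//B3LYP-D3(BJ)/def2-SVP raises the barrier, counted from the separated molecules, by 1.1 kcal/mol.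

Two levels remain, each with a functional and a basis set of its own. For one of them the single points give a barrier in electronic energy above the separated molecules at M06-2X/6-311+G(d,p)//B3LYP-D3(BJ)/def2-SVP in the gas phase that comes to 10.8 kcal/mol. Here in electronic energy in the gas phase, the change from B3LYP-D3(BJ)/def2-SVP to M06-2X/6-311+G(d,p)//B3LYP-D3(BJ)/def2-SVP raises the barrier, counted from the separated molecules, by 3.7 kcal/mol. The other one leads to a barrier in electronic energy above the separated molecules at ωB97X-D/def2-TZVP//B3LYP-D3(BJ)/def2-SVP in the gas phase that comes to 15.8 kcal/mol. For this level, in electronic energy in the gas phase, the change from B3LYP-D3(BJ)/def2-SVP to ωB97X-D/def2-TZVP//B3LYP-D3(BJ)/def2-SVP raises the barrier, counted from the separated molecules, by 8.7 kcal/mol.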